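Take the drawings before any claim. Two reactions, each set down as drawn and each to be read atom by atom: `[H]/N=C(\[C:5](N)=[C:10](O)O)[NH2:3]>>[H]/N=C1\[C-:5](N)[C:10](O)(O)[NH2+:3]1` and `[H]/N=C/[NH:9][C:6](=O)[NH:1]C>>C[NH2+:1][C+:6]([O-])[N-:9][CH+][NH-]`.

Start with the first reaction and check what goes in. The reactant, `[H]/N=C(\[C:5](N)=[C:10](O)O)[NH2:3]`, is one open chain. At its centre stands an amidine carbon. It is doubly bonded to an imine nitrogen that bears one hydrogen, singly bonded to the amino nitrogen N3, and singly bonded to C5. C5 carries an amino group of its own and is doubly bonded to C10. C10 carries two hydroxyl groups. Count the bonds to hydrogen off the drawing: one on the imine nitrogen, two on N3, two on the amino group at C5, one on each hydroxyl group. The count is seven.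

What changes? N3 and C10 stand three bonds apart along the chain, linked through the amidine carbon and C5. The new bond C10-N3 forms, and the chain closes on itself. The product, `[H]/N=C1\[C-:5](N)[C:10](O)(O)[NH2+:3]1`, holds a ring of four atoms: N3, the amidine carbon, C5 and C10. C10-C5 drops to a single bond. C10 keeps both hydroxyl groups and now has four single bonds. N3 keeps both its hydrogens, has four bonds and is drawn with a positive formal charge. C5 keeps its amino group, has three bonds and is drawn with a negative formal charge. The imine nitrogen stays outside the ring, still doubly bonded to the amidine carbon. Go through all seven hydrogens against the product drawing: each sits on the atom where it began.

The level is ωB97M-V/def2-TZVP on geometries from B3LYP-D3(BJ)/def2-SVP in the gas phase throughout; each barrier is counted from the minimum at the reactant end of the path. A frequency calculation at B3LYP-D3(BJ)/def2-SVP gives the zero-point and thermal terms; the temperature is 298.15 K. From electronic energy to free energy, the first reaction's barrier in kcal/mol reads 49.4 (electronic energy), 47.9 (zero-point energy added), 47.8 (enthalpy), 48.0 (free energy, harmonic, 1 atm), 48.1 (free energy, low modes after Grimme, 1 M).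

Turn to the second reaction. Its reactant, `[H]/N=C/[NH:9][C:6](=O)[NH:1]C`, is again one open chain, a urea whose two nitrogens bear different groups. The carbonyl carbon C6 is doubly bonded to oxygen and singly bonded to N1 and to N9. N1 bears a methyl group and one hydrogen. N9 bears the hydrogen H9 and a formimidoyl group: a carbon with one hydrogen, doubly bonded to an imine nitrogen with one hydrogen. Count the bonds to hydrogen here too: three in the methyl group, one on N1, H9 on N9, one on the formimidoyl carbon, one on the imine nitrogen. Seven again.

The change is a hydrogen shift. N9-H9 breaks and N1-H9 forms. H9 passes from one urea nitrogen to the other, across C6, and at the saddle point the reacting atoms N1, C6, N9 and H9 form a ring of four atoms. The product, `C[NH2+:1][C+:6]([O-])[N-:9][CH+][NH-]`, is an open chain still. N1 has its methyl group, two hydrogens and a positive formal charge. N9 is left bare of hydrogen and is drawn with a negative formal charge. The drawing places other formal charges along the chain: plus on C6, minus on the oxygen, plus on the formimidoyl carbon, minus on the terminal nitrogen. The atoms other than hydrogen are joined in the same sequence at both ends of the arrow.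

For the second reaction, in kcal/mol: 49.9 in electronic energy, 46.9 with zero-point energy, 46.6 as an enthalpy, 47.3 as a free energy (harmonic, 1 atm), 47.2 as a free energy (low modes after Grimme, 1 M). Moving the standard state from 1 atm to 1 M leaves both free-energy barriers as they are: in each reaction one species goes in and one saddle point comes out. Apart from the standard state, the last step moves the first reaction's barrier by +0.1 and the second's by -0.1 kcal/mol: the low modes' treatment after Grimme.

Now set the drawings next to each other and list what can be checked by eye. Alike: each reaction begins with one acyclic molecule of three carbons and three nitrogens, each molecule holds an imine with a hydrogen on its nitrogen, each has seven bonds to hydrogen, and each product is drawn with separated formal charges. Unlike: the first reaction joins a nitrogen to a carbon and leaves a ring, while the second moves one hydrogen and leaves the chain open. The first molecule has two hydroxyl groups, two amino groups and a carbon-carbon double bond. The second has a carbonyl group and a methyl group, and one oxygen where the first has two. On what the drawings settle, in the second reaction a hydrogen is among the atoms whose bonds form or break, in the first reaction none is; both start from one molecule and end as one.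

For the ring closure and the hydrogen shift set beside each other, the two barriers lie within 1.0 kcal/mol of each other at both ends of the series, in electronic energy and in free energy (low modes after Grimme, 1 M). Checked next, closure against shift: with zero-point energy the second reaction's barrier changes by -3.0 and the first reaction's by -1.5 kcal/mol: the lower step, by 1.5 kcal/mol, is the second reaction's. Seven bonds to hydrogen were counted off each reactant drawing; above 2,500 cm-1 the first reaction has seven modes in the reactant and seven at the saddle point, the second seven and six; in both the first count equals the number of bonds to hydrogen atoms; the second reaction has one such mode fewer at its saddle point and one bond to hydrogen that breaks, N9-H9; the first reaction has none fewer and none that breaks. With N9-H9 named as the breaking bond, of the two zero-point steps the modes above 2,500 cm-1 give +0.7 in the first reaction and -5.4 kcal/mol in the second, 6.1 kcal/mol apart, the lower in the second reaction; all other modes together give -2.2 in the first and +2.4 kcal/mol in the second. In the pair of ring closure and hydrogen shift, the zero-point step is the lower where a hydrogen is among the atoms whose bonds form or break, as in 79 of 100 pairs of this kind. The modes above 2,500 cm-1 are the stretches of the bonds to hydrogen; in the second reaction the hydrogen whose bond breaks has no such stretch at the saddle point, and that stretch's zero-point energy comes off the barrier. Back to the ring closure, where all seven hydrogens stay put: -1.5 kcal/mol is the first reaction's zero-point step; the 5,257 reactions from one molecule with no hydrogen among the atoms whose bonds form or break have a median of -1.9, with the first tenth at -3.3 and the last at -0.8 kcal/mol: it lies between the two tenths. And for the shift of H9 from N9 to N1, the second reaction's zero-point step, -3.0 kcal/mol, lies between the first and the last tenth of the 276 reactions from one molecule, where a hydrogen goes from nitrogen to nitrogen: median -3.5, first and last tenth -4.4 and -2.5 kcal/mol.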